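In `C/[N:8]=[C:6](\C(F)(F)F)[N:3]=[N+:9]=[N-:5]>>C[n:8]1[c:6](C(F)(F)F)[n:3][n:9][n:5]1`, a methyl group sits on N8 and a trifluoromethyl group sits on C6, and a double bond joins these two atoms on the left side.

As drawn, from left to right, this step is an azide-tetrazole ring closure.

What is the molecule on the left? It is `C/[N:8]=[C:6](/[N:3]=[N+:9]=[N-:5])C(F)(F)F`, an open chain. The azide group is bound to C6 through N3 and runs on as a line of three nitrogens, N3, N9 and N5. Formal charges stand on two of them: plus on N9, minus on the terminal N5.

What is the molecule on the right? It is `Cn1nnnc1C(F)(F)F`, a five-membered ring of four nitrogens and one carbon. The drawing of this molecule carries no formal charges. Each side of the step is one molecule, and both hold the same atoms.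

Which bond is new? N8-N5 forms, between the nitrogen with the methyl group and the terminal nitrogen of the azide group. This is the one new bond of the step, and it closes the ring.

Which bonds are gone? As drawn, none breaks: each pair of atoms bonded on the left is still bonded on the right.

What becomes of the bonds at C6? N8-C6 drops to a single bond. C6-N3 rises to a double bond, and next to it N3-N9 drops to a single bond.

The class is one in which one molecule becomes another; a reaction energy here is the product side's energy less the reactant side's, taken between the reactant and the product, each at its lowest located minimum; a single level serves throughout, B3LYP-D3(BJ)/def2-SVP in the gas phase, for geometries and harmonic frequencies too.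

The electronic reaction energy of this step, -15.4 kcal/mol, becomes -14.0 kcal/mol with zero-point energy: the correction amounts to +1.4 kcal/mol.

The correction is a change in zero-point energy, the energy that every vibration keeps even at absolute zero: no molecule is gained or lost here, so the correction reflects stiffer or softer vibrations, not more or fewer of them.

Over all 14,077 computed steps in which one molecule becomes another, whatever their class, none larger than 26 non-hydrogen atoms, 0.0 kcal/mol is the median correction, and from -0.9 kcal/mol to +1.8 kcal/mol lie four in five; a step of an unknown class can go by its electronic reaction energy alone, give or take 1.8 kcal/mol.

Set apart as this class, 401 counted steps show a median correction of +1.0 kcal/mol, with +0.9 kcal/mol to +1.7 kcal/mol for four in five; this step lies inside that range.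

The reaction energy with zero-point energy of a further step of this class is estimated by its electronic reaction energy plus 1.0 kcal/mol, the margin being 0.7 kcal/mol (how far that range reaches from its median); such a margin covers the correction alone and says nothing of how accurate either reaction energy is.

This step by the coarser rule: -15.4 kcal/mol unchanged, against -14.0 kcal/mol from the calculation, a gap of 1.4 kcal/mol, inside that rule's margin of 1.8 kcal/mol.

Worked with the class's median, -15.4 kcal/mol plus 1.0 kcal/mol comes to -14.4 kcal/mol, 0.4 kcal/mol from the computed -14.0 kcal/mol, inside the class's margin of 0.7 kcal/mol; of the two the class's rule lands nearer.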